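`C[C@@H:1]([CH3:2])[Se@@:6](c1ccc(C(F)(F)F)cc1)=[O:5]`

H2-O5, H2-C2 and C1-Se6 are the bonds you have to find in `C[C@@H:1]([CH3:2])[Se@@:6](c1ccc(C(F)(F)F)cc1)=[O:5]>>C[CH:1]=[CH2:2].FC(F)(F)c1ccc([Se:6][OH:5])cc1`. The step drawn here, read from left to right, is a selenoxide syn elimination. Which of the three is made? H2-O5 forms. H2-C2 breaks, and C1-Se6 breaks in the same step.

What are you looking at on the left? The reactant is a selenoxide. Se6 bears O5 through a drawn double bond, and it also bears C1 and an aryl ring. That ring is a benzene ring with a trifluoromethyl group para to Se6. C1 carries one hydrogen and two methyl groups: one is C2, and the other has no label. C2 holds H2 and two further hydrogens.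

Where does H2 go? It passes from C2 to O5, from a methyl group on C1 to the oxygen on selenium. What becomes of the carbon pair? C2-C1 rises to a double bond, and the hydrocarbon product is propene, with C2 as its methylene end and the unlabelled methyl group on C1.

And what is left at selenium? Se6 holds the aryl ring and O5, and O5 holds the former H2. The selenium-oxygen link, drawn double in the reactant, is drawn single in this second product, a selenenic acid.

Every structure stays as optimised in the gas phase; a solvent model changes the energy alone; every barrier here is an electronic energy at B3LYP-D3(BJ)/def2-SVP; the zero of every barrier is the reactant at its lowest located minimum. From the gas phase to a conductor-like polarizable continuum model of acetonitrile this step's barrier goes from 17.1 kcal/mol to 19.4 kcal/mol; that makes a shift of +2.3 kcal/mol. Looking at all 134 counted steps of this class, the shifts centre on a median of +2.1 kcal/mol, with eight of ten inside +0.8 kcal/mol to +3.0 kcal/mol; this step, itself counted, lies within that span. Should a further step of the class come up, add 2.1 kcal/mol to its barrier in the gas phase to estimate the one in the conductor-like model of acetonitrile, plus or minus 1.3 kcal/mol (so far does the span reach from its median); no error of a continuum model is in that margin, only the spread of the shift; at 1.3 kcal/mol the margin is over half of the median's 2.1 kcal/mol: the rule says which way the barrier shifts rather than how far. With this step's own numbers the rule reads 17.1 kcal/mol plus 2.1 kcal/mol, or 19.2 kcal/mol, beside 19.4 kcal/mol computed in the conductor-like model of acetonitrile; the two lie 0.2 kcal/mol apart, inside the margin; the barrier in the gas phase, left as it is, lies 2.3 kcal/mol from the value computed in the conductor-like model of acetonitrile. B3LYP-D3(BJ)/def2-SVP puts this step's gas-phase barrier too low: on the same geometries ωB97M-V/def2-TZVP gives 25.4 kcal/mol.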